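`Cl[c:1]1o[cH:5][cH:2][cH:3]1.COC(=O)C[CH:9]=[O:6]`

I start with what is drawn. The furan ring has five ring atoms. C1 carries the chlorine and is bonded to the ring oxygen and to C3. C5 carries a hydrogen and is bonded to the ring oxygen and to C2. The partner is an aldehyde. Its carbon C9 is double-bonded to O6 and carries a hydrogen and a methylene group, and that methylene leads on to the methyl ester group.

I write the step down: `Cl[c:1]1o[cH:5][cH:2][cH:3]1.COC(=O)C[CH:9]=[O:6]>>COC(=O)C[C@H:9]1[C@@:1]2(Cl)O[C@H:5]([CH:2]=[CH:3]2)[O:6]1`.

The step drawn here, read from left to right, is a hetero-Diels-Alder reaction of a diene with a heterodienophile.

Two bonds form: C1-C9 and C5-O6. C9-O6 drops to a single bond. C3-C2 rises to a double bond. The reacting atoms make a ring of six atoms at the transition state, and the path is exo.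

Now the energy, before any number. The forecaster reasoned that the furan ring would have to give up its ring stabilisation before bonding could compensate. It concluded that uncatalysed addition to a carbonyl would carry a barrier for that reason. The forecaster judged that trading pi bonds for sigma bonds would bring a gain, and that the strong carbonyl pi bond and the lost ring stabilisation would eat into it. It thought the chlorine on C1 would help offset the cost. The product was expected to end beneath the reactants.

How high is the saddle point? I fix my scale here. Unless something else is named, an energy here is an electronic energy at ωB97M-V/def2-TZVP on geometries from B3LYP-D3(BJ)/def2-SVP in the gas phase and a barrier is counted from the separated molecules. The saddle point has a barrier that comes to 24.3 kcal/mol above the separated molecules, in electronic energy at ωB97M-V/def2-TZVP//B3LYP-D3(BJ)/def2-SVP in the gas phase. As to that height, the blind forecast of 27.0 kcal/mol for the barrier in electronic energy above the separated molecules at ωB97M-V/def2-TZVP//B3LYP-D3(BJ)/def2-SVP in the gas phase turned out 2.7 kcal/mol too high.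

That is the bare number. I go on to the other kinds of energy, one at a time. I write down a barrier that comes to 25.9 kcal/mol above the separated molecules, in electronic energy with zero-point energy at ωB97M-V/def2-TZVP//B3LYP-D3(BJ)/def2-SVP in the gas phase. Then I note a barrier that comes to 25.1 kcal/mol above the separated molecules, in enthalpy at ωB97M-V/def2-TZVP//B3LYP-D3(BJ)/def2-SVP in the gas phase.

The same saddle point has a barrier that comes to 39.3 kcal/mol above the separated molecules, in free energy (harmonic, 1 atm) at ωB97M-V/def2-TZVP//B3LYP-D3(BJ)/def2-SVP in the gas phase. The low modes are my next choice. Grimme's treatment brings a barrier that comes to 40.0 kcal/mol above the separated molecules, in free energy (low modes after Grimme, 1 atm) at ωB97M-V/def2-TZVP//B3LYP-D3(BJ)/def2-SVP in the gas phase.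

One choice remains. The standard state of a free energy for dissolved species is the reference concentration at which each species is counted. I move to that reference. The harmonic treatment gives a barrier that comes to 37.4 kcal/mol above the separated molecules, in free energy (harmonic, 1 M) at ωB97M-V/def2-TZVP//B3LYP-D3(BJ)/def2-SVP in the gas phase. Grimme's treatment gives a barrier that comes to 38.1 kcal/mol above the separated molecules, in free energy (low modes after Grimme, 1 M) at ωB97M-V/def2-TZVP//B3LYP-D3(BJ)/def2-SVP in the gas phase.

That settles the climb. I turn to where the step leads.

The step has a reaction energy that comes to -3.4 kcal/mol between the separate, relaxed molecules of the two sides, in electronic energy at ωB97M-V/def2-TZVP//B3LYP-D3(BJ)/def2-SVP in the gas phase. The blind forecast of -6.0 kcal/mol for the reaction energy in electronic energy between the separate, relaxed molecules of the two sides at ωB97M-V/def2-TZVP//B3LYP-D3(BJ)/def2-SVP in the gas phase turned out 2.6 kcal/mol too low. The path has a reaction energy that comes to 3.2 kcal/mol between the minima at the two ends of the path, in electronic energy at ωB97M-V/def2-TZVP//B3LYP-D3(BJ)/def2-SVP in the gas phase. It also shows a reaction energy that comes to 10.3 kcal/mol between the minima at the two ends of the path, in electronic energy at B3LYP-D3(BJ)/def2-SVP in the gas phase.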